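In `CC[C:8]#[N+:6][S-:7]` the carbon C8 carries an ethyl group and is triply bonded to N6, the atom with the formal positive charge; N6 in turn is bonded to S7, which has the formal negative charge. In `CS[CH:3]=[CH2:9]` the carbon C3 carries a methylthio group through its sulfur atom and is doubly bonded to C9, a methylene end with no substituent. The reacting ends of the molecule with the ethyl group are C8 and S7; those of the molecule with the methylthio group are C9 and C3. The step as drawn is `CC[C:8]#[N+:6][S-:7].CS[CH:3]=[CH2:9]>>CC[C:8]1=[N:6][S:7][C@H:3](SC)[CH2:9]1`. As drawn, from left to right, this step is a 1,3-dipolar cycloaddition of a nitrile sulfide to an alkene.

Two bonds form, C8-C9 and S7-C3. The methylene end C9 bonds to the carbon with the ethyl group, and C3, with its methylthio group, bonds to the terminal sulfur S7. C9-C3 drops to a single bond. C8-N6 is drawn triple on the left and double on the right. The drawn product `CC[C:8]1=[N:6][S:7][C@H:3](SC)[CH2:9]1` carries no formal charges and holds a five-membered ring. In that ring S7 is bonded to N6 and C3, and C8 is bonded to N6 by the double bond and to C9. C8 keeps the ethyl group and C3 keeps the methylthio group, with C9 as the ring carbon between them. C3 is drawn as a stereocentre.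

Two conventions apply from here on. Unless something else is named, an energy here is an electronic energy at B3LYP-D3(BJ)/def2-SVP in the gas phase, and a barrier is counted from the complex of the two partners. By bond order is meant the Wiberg bond order in the IAO basis.

The atoms to watch are C8 and C9 on one side, S7 and C3 on the other. 1% into the stretch of the path in which the bonds change, the electronic energy at B3LYP-D3(BJ)/def2-SVP in the gas phase stands at 6.8 kcal/mol above the complex of the two partners; C8-C9 is 2.63 Å long (bond order 0.06), S7-C3 is 3.23 Å long (0.05). The path runs in one stage.

Where does the transition state lie? The transition state lies at 27% of the stretch of the path in which the bonds change, and judged by how far the bond changes have come, the transition state is early. How high is the barrier there? The calculation gives a barrier in electronic energy above the complex of the two partners at B3LYP-D3(BJ)/def2-SVP in the gas phase that comes to 11.1 kcal/mol. Beside it stands a barrier in electronic energy above the complex of the two partners at ωB97M-V/def2-TZVP//B3LYP-D3(BJ)/def2-SVP in the gas phase that comes to 15.1 kcal/mol.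

Then the pairs to read are again C8 with C9 and S7 with C3. 75% into the stretch of the path in which the bonds change, the electronic energy at B3LYP-D3(BJ)/def2-SVP in the gas phase stands at 13.7 kcal/mol below the complex of the two partners; C8-C9 is 1.56 Å long (bond order 0.93), S7-C3 is 2.46 Å long (0.67). The point at 75% of that stretch is not the path's end: its energy stands 21.1 kcal/mol above the minimum at the product end of the path. In the calculation the step has a reaction energy of -34.8 kcal/mol in electronic energy between the minima at the two ends of the path at B3LYP-D3(BJ)/def2-SVP in the gas phase. This step's reaction energy is better taken from ωB97M-V/def2-TZVP, which on the same geometries gives -43.3 kcal/mol.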